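In `[cH:7]1c(cc[n+]([cH:3]1)[O-])/C=N/NC(Cn1c2c(cc(Cl)c(Cl)c2)nc1C1CCNCC1)=O.[CH3:6]>>[N+]1(=CC=C([CH:7][C@H:3]1[CH3:6])/C=N/NC(=O)Cn1c2c(cc(Cl)c(c2)Cl)nc1C1CCNCC1)[O-]`, one bond has to form, C3-C6, and none has to break. What else changes? C7-C3 drops to a single bond. In the product, C3 carries both its hydrogen and the new methyl carbon C6, and the unpaired electron is drawn on C7.

What happens here is an addition of a small carbon radical to a ring carbon of a six-membered aromatic ring.

Now look at the neighbours of the reacting atoms. What sits beside C3? The ring nitrogen, which carries a formal positive charge and bears an oxygen with a formal negative charge. And beside C7? The ring carbon that bears the long side chain of the substrate, with its carbon-nitrogen double bond. C6 is the carbon of the methyl radical.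

That leaves you with open questions. How close do C3 and C6 come at the transition state? What happens to the ring bond there? How large is the barrier, and where does the step finish?

Take the new bond. The transition state shows C3-C6 measuring 2.29 Å at the saddle point, against C3-C6 measuring 1.53 Å at the product end of the path. Now set three pictures of the ring bond side by side: you have C7-C3 measuring 1.38 Å at the start of the path, C7-C3 measuring 1.40 Å at the saddle point and C7-C3 measuring 1.50 Å at the path's product end.

Now for the energies: the zero is the separated molecules, with gas-phase electronic energy. Both geometries and energies were produced by OrbMol v2 (a neural network potential). How high does the barrier lie? The calculation gives a barrier that comes to 4.5 kcal/mol. And where does the step finish? You arrive at a reaction energy that comes to -32.6 kcal/mol between the separate, relaxed molecules of both sides. The barrier is that of one starting conformer. The potential imitates ωB97M-V/def2-TZVPD. To agree with DFT on like steps, the energy of the separated reactants was raised by four tenths of a kcal/mol.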